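What happens to this molecule in the step drawn here, and how high is its barrier?

Let us start from the drawing, `[H]/N=[C:1](\N)[N:8](O)N/[CH:2]=[N:9]\C>>[H]/N=[C:1](\N)[N:9](C)[C@H:2]1N[N:8]1O`, and from what sits at the reacting atoms: C1 carries an imino group and an amino group, and N8 carries a hydroxyl group. A class here gathers steps in which the same bonds change; in this step two carbon-nitrogen bonds form, a carbon-nitrogen bond breaks and a carbon-nitrogen double bond becomes a single bond; its fellow members are steps that start from one molecule, from a public data set, recomputed here. The sorting looks at the changing bonds and at which of them share an atom, at nothing beyond in the molecule; the members hold up to 10 non-hydrogen atoms.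

The reactant is an open chain. C1 is bonded to N8, and N8 is bonded to a nitrogen bearing one hydrogen. That nitrogen is bonded to C2, which bears one hydrogen and is doubly bonded to N9, and N9 carries a methyl group. In this step N8-C1 breaks, C1-N9 forms, N8-C2 forms, and C2-N9 drops to a single bond. At the saddle point the reacting atoms C1, N8, C2 and N9 form a ring of four atoms. The product has a new three-membered ring made of C2, N8 and the nitrogen that linked them in the chain. In that product N8 bears the hydroxyl group within the ring, C2 bears N9 beside its hydrogen, and N9 joins C1, C2 and the methyl group.

In this class one molecule passes through the saddle point; its barriers here are measured from the minimum at the reactant end of the path, at B3LYP-D3(BJ)/def2-SVP, gas phase, on that level's own geometries and harmonic frequencies. The energy that vibrations keep at absolute zero, the zero-point energy, differs between starting point and saddle point: that difference is added to the electronic barrier. -1.7 kcal/mol: that is the correction of this step, whose barrier is 77.3 kcal/mol in electronic energy and 75.6 kcal/mol with zero-point energy. Counted over 97 of the class's steps, the correction has a median of -1.9 kcal/mol; the middle four fifths reach from -3.4 kcal/mol to -1.0 kcal/mol; the step told here lies inside that range. An estimate for a further step of the class: its electronic barrier with 1.9 kcal/mol taken off, give or take 1.5 kcal/mol; at least four counted steps in five bear that out. Here: 77.3 kcal/mol less 1.9 kcal/mol leaves 75.4 kcal/mol, against 75.6 kcal/mol computed: 0.2 kcal/mol apart, inside the margin.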